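Notes to self on one step. The forecaster had the structures, the list of bonds that change, the level, the medium and the question. It had no number from the calculation: no energy, no length, no charge. So everything in its forecast came from reading the drawing.

The step as drawn: `CO[c:2]1o[cH:5][cH:1][cH:8]1.FC(F)[CH:3]=[O:9]>>CO[C@:2]12O[C@H:5]([CH:1]=[CH:8]1)[O:9][C@H:3]2C(F)F`.

As drawn, from left to right, this step is a hetero-Diels-Alder reaction of a diene with a heterodienophile.

Here partner A is `CO[c:2]1[cH:8][cH:1][cH:5]o1`, which bears C1, C2, C5 and C8, and partner B is `[O:9]=[CH:3]C(F)F`, which bears C3 and O9.

Reading the drawing first. Partner A is a five-membered ring with one oxygen between C2 and C5. C2 carries the methoxy group, and the ring double bonds run from C2 to C8 and from C1 to C5. In partner B, C3 is double-bonded to O9 and carries the difluoromethyl group. C2-C3 and C5-O9 are the two new bonds, so partner B ends up bridging C2 and C5 while the ring oxygen stays in place. C3-O9 drops to a single bond, C2-C8 and C1-C5 each drop to a single bond, and C8-C1 rises to a double bond.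

Now the forecaster's line of thought. It reasoned that the methoxy group would enrich the ring in electrons. It reasoned that the difluoromethyl group would make C3 strongly electrophilic. The forecaster expected the bond to C3 to lead for that reason. The forecaster thought O9 a poorer partner at the transition state and expected C5-O9 to lag. The forecaster expected C2-C3 to be clearly shorter than C5-O9 at the transition state. It expected the imbalance to stay limited because the cyclic geometry would keep O9 and C5 in reach. The forecaster judged that the transition state should be central, with the carbon-carbon bond somewhat further on. For the barrier it weighed two things. The ring would have to give up its stabilization along the whole diene, and that should push the barrier up. The pairing of the methoxy-bearing diene with the fluorinated carbonyl partner should pull it down.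

On to the calculation, starting with geometry. The reacting atoms form a ring of six atoms at the transition state, on the exo path.

The optimised saddle point has C2-C3 measuring 1.95 Å at the transition state.

The forecast of 2.05 Å for C2-C3 turned out 0.10 Å too long, which counts as a hit.

The other new bond appears as C5-O9 measuring 1.95 Å.

The forecast of 2.35 Å for C5-O9 turned out 0.40 Å too long.

For scale, the closed product has C2-C3 measuring 1.59 Å at the product end of the path and C5-O9 measuring 1.45 Å.

Next come bond orders and charges, and charges are IAO charges and bond orders are Wiberg bond orders in the IAO basis, at B3LYP-D3(BJ)/def2-SVP. How far have the new bonds come? The bond order of C2-C3 at the transition state, 0.52, is larger than that of C5-O9, 0.40. As a share of the whole change, C2-C3 stands at 57% of its change in bond order at the transition state, and C5-O9 stands at 44% of its change in bond order. The pair has a synchronicity of 0.87 at the transition state. On average the two forming bonds stand at 51% of their change in bond order at the transition state.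

The blind forecast that the transition state would be central holds: the saddle point is central.

The path runs in one stage.

Inside the ring of partner A the calculation has C8-C1 with a bond order of 1.61 at the transition state, C2-C8 with a bond order of 1.15 and C1-C5 with a bond order of 1.23. The carbonyl bond of partner B comes with C3-O9 with a bond order of 1.34.

Now the flow of charge between the two molecules. Partner A has given up 0.33 e of charge at the transition state, and partner B has taken up 0.33 e of charge at the transition state. Atom by atom, the ring carbon that receives the oxygen has a charge of 0.01 e on C5 at the reactant end of the path and a charge of 0.17 e on C5 at the transition state. The oxygen at the other end of that new bond has a charge of -0.34 e on O9 at the reactant end of the path and a charge of -0.46 e on O9 at the transition state.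

That leaves the energies, and unless something else is named, barriers are counted from the separated molecules and given in electronic energy, in the gas phase, at ωB97M-V/def2-TZVP//B3LYP-D3(BJ)/def2-SVP. For the step as a whole, the calculation has a reaction energy of -6.7 kcal/mol at ωB97M-V/def2-TZVP//B3LYP-D3(BJ)/def2-SVP in the gas phase, in electronic energy, between the separate, relaxed molecules of the two sides.

Two side checks come next. Going from the gas phase to the SMD (solvation model based on density) continuum model of toluene at B3LYP-D3(BJ)/def2-SVP, in electronic energy, moves the barrier, counted from the separated molecules, by 0.3 kcal/mol: the two values count as about the same. Going from the gas phase to the SMD (solvation model based on density) continuum model of acetonitrile at B3LYP-D3(BJ)/def2-SVP, in electronic energy, moves the barrier, counted from the separated molecules, by 0.9 kcal/mol: the two values count as about the same.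

Last, the height of the barrier itself. Level after level on the same structures (the saddle point and the minima on both sides, from B3LYP-D3(BJ)/def2-SVP), the barrier in electronic energy above the separated molecules in the gas phase reads 17.0 kcal/mol at B3LYP-D3(BJ)/def2-SVP, 13.6 kcal/mol at PBE0-D3(BJ)/def2-SVP, 21.5 kcal/mol at ωB97X-D/6-311+G(d,p), 19.1 kcal/mol at ωB97X-D/def2-SVP and 20.1 kcal/mol at ωB97M-V/def2-TZVP.

The blind forecast of 17.0 kcal/mol for the barrier in electronic energy above the separated molecules at ωB97M-V/def2-TZVP//B3LYP-D3(BJ)/def2-SVP in the gas phase turned out 3.1 kcal/mol too low.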